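Let us look at the reacting atoms in `C[c:9]1[n:2][n:8][cH:6][n:1][n:10]1.C[Si](C)(C)[C:4]#[CH:11]>>C[Si](C)(C)[C:4]1=[CH:11][C@@H:6]2[N:8]=[N:2][C@@:9]1(C)[N:10]=[N:1]2`. On the azine, C9 carries a methyl group and C6 carries a hydrogen. On the alkyne, C4 carries the trimethylsilyl group and C11 carries a hydrogen. The azine is a six-membered ring of four nitrogens and two carbons. Two new bonds are drawn: C9-C4 forms and C6-C11 forms, so the methyl-bearing carbon meets the silyl-bearing carbon. In the drawn product, three bridges of two atoms each link C9 and C6, and C4-C11, N10-N1 and N2-N8 are the double bonds of those bridges.

The step drawn here, read from left to right, is a Diels-Alder reaction of an azine with an alkyne.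

Now the questions for the board. How high is the barrier of this step, and which number do we mean when we say it? What does each kind of energy make of one and the same saddle point?

We fix our convention: unless something else is named, barriers are counted from the separated molecules and given in electronic energy, in the gas phase, at ωB97M-V/def2-TZVP//B3LYP-D3(BJ)/def2-SVP. The calculation finds a barrier of 19.5 kcal/mol in electronic energy above the separated molecules at ωB97M-V/def2-TZVP//B3LYP-D3(BJ)/def2-SVP in the gas phase. That is the number we step away from, one kind of energy at a time.

What does the zero-point term do to it? Here we write down a barrier of 20.6 kcal/mol in electronic energy with zero-point energy above the separated molecules at ωB97M-V/def2-TZVP//B3LYP-D3(BJ)/def2-SVP in the gas phase. Thermal terms come next, and the saddle point enters the board with a barrier of 20.0 kcal/mol in enthalpy above the separated molecules at ωB97M-V/def2-TZVP//B3LYP-D3(BJ)/def2-SVP in the gas phase.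

The free energy of activation is the difference in Gibbs energy between the saddle point and the separated reactants in their standard state, the quantity that enters the rate constant in transition state theory. With all vibrations taken as harmonic, the calculation reports a barrier of 33.0 kcal/mol in free energy (harmonic, 1 atm) above the separated molecules at ωB97M-V/def2-TZVP//B3LYP-D3(BJ)/def2-SVP in the gas phase.

How does the treatment of the low modes bear on that? Handling them after Grimme gives a barrier of 33.9 kcal/mol in free energy (low modes after Grimme, 1 atm) above the separated molecules at ωB97M-V/def2-TZVP//B3LYP-D3(BJ)/def2-SVP in the gas phase.

One question remains on this ladder: what does the standard state do? Moving the harmonic value to the molar standard state brings us to a barrier of 31.1 kcal/mol in free energy (harmonic, 1 M) above the separated molecules at ωB97M-V/def2-TZVP//B3LYP-D3(BJ)/def2-SVP in the gas phase. For the low-mode treatment, the same change of standard state leaves a barrier of 32.0 kcal/mol in free energy (low modes after Grimme, 1 M) above the separated molecules at ωB97M-V/def2-TZVP//B3LYP-D3(BJ)/def2-SVP in the gas phase.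

Where does the step lead?

The path ends with a -26.0 kcal/mol reaction energy in electronic energy between the minima at the two ends of the path at B3LYP-D3(BJ)/def2-SVP in the gas phase.

The calculation also gives a -27.0 kcal/mol reaction energy in electronic energy between the minima at the two ends of the path at ωB97M-V/def2-TZVP//B3LYP-D3(BJ)/def2-SVP in the gas phase.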